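The structures as drawn are these: `O=C(CCC(F)(F)F)N1CCC(c2cnc[c:9]([Cl:6])n2)CC1.c1cc[n-:8]c1>>O=C(CCC(F)(F)F)N1CCC(c2cnc[c:9](-[n:8]3cccc3)n2)CC1.[Cl-:6]`. C9 is a carbon of a six-membered aromatic ring that holds two nitrogen atoms. It bears Cl6, and its two ring neighbours are a ring nitrogen and a ring carbon that carries hydrogen. The next carbon around the ring beyond that ring nitrogen carries a piperidine ring, attached through one of its carbons. The piperidine nitrogen belongs to an amide, whose acyl chain ends in a trifluoromethyl group. N8 is the nitrogen of the five-membered pyrrolide ring, and the drawing places the formal negative charge on it. In kind, the step is an attack by an anion at a halogen-bearing aromatic carbon. Two bonds change: C9-N8 forms and C9-Cl6 breaks, and Cl6 appears among the products as chloride.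

Several questions are open. At the transition state, how close are N8 and C9, and how far has C9-Cl6 stretched? Which of the two bonds has changed further? How much of the charge of the pyrrolide has moved? How high is the barrier, and where does the step finish?

The optimised transition state has lengths of 2.01 Å for C9-N8 and 1.78 Å for C9-Cl6 at the saddle point. Beside these stand a C9-Cl6 distance of 1.74 Å at the path's reactant end and a C9-N8 distance of 1.41 Å at the end of the path. To put the extent of bonding in numbers, bond orders (Wiberg) and charges are those of GFN2-xTB. The saddle point carries C9-N8 with a bond order of 0.38 at the saddle and C9-Cl6 with a bond order of 0.90. Which partner gives electrons? The pyrrolide has given up charge at the saddle point, and the substrate has taken up charge at the saddle point.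

The energies come next. For these, the measure is gas-phase electronic energy, from the two partners' complex, unless said otherwise. OrbMol v2 (a neural network potential) provided both geometries and energies. The computation finds a 9.2 kcal/mol barrier for this step. The step closes with a -37.3 kcal/mol reaction energy, between the two end minima, with the products still together as one complex. A single starting conformer stands behind the barrier. The potential imitates ωB97M-V with def2-TZVPD. The energy of the saddle point was lowered by three tenths of a kcal/mol, to match DFT on steps of this kind.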